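The first thought on seeing `C[C:6](=[CH2:8])[C:2](C1CCC1)=[N+:7]=[N-:3]>>C[C:6]1=[C:2](C2CCC2)[N:7]=[N:3][CH2:8]1` is of a chain. It runs over five atoms, from the terminal nitrogen N3 through N7, C2 and C6 to the methylene carbon C8. In the drawing of the reactant N7 bears the formal positive charge and N3 the formal negative one, C2 bears the cyclobutyl group, and C6 bears a methyl group. C8 is a plain methylene end. As drawn, from left to right, this step is a 1,5-electrocyclisation of a vinyldiazo compound to a 3H-pyrazole. Read from the drawing, C8-N3 forms and no bond breaks. C6-C2 rises to a double bond. C8-C6 drops to a single bond, and C2-N7 drops to a single bond as well. The product carries a five-membered ring with a double bond between its two nitrogens.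

The forecaster reasoned that six electrons would take part, two pi pairs from the diazo unit and the alkene pi pair, and that the closure should be thermally allowed. The forecaster judged the methyl and cyclobutyl groups to be weakly donating alkyl groups of modest influence. It reasoned that the cyclobutyl group should leave the approach of N3 toward C8 open, and that the unsubstituted methylene should bring no penalty at the bond-forming carbon. The forecaster expected a small cost for reaching the s-cis arrangement of the diazo and alkene units. The forecaster argued that stabilisation developing at the transition state should help the closure, and that turning a high-energy diazo compound into a stable cyclic azo compound should help it too. The forecaster concluded that the barrier should be low. The forecaster assumed a concerted reorganisation of the electrons and a strongly exothermic step. It inferred that the transition state should be reached with the new bond still long, and that it should stand on the early side of the path.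

The calculation locates a saddle point with a single imaginary frequency of 505i cm-1, and the path runs in one stage. The geometry of that saddle point comes next, beginning with the bond that closes the ring. The optimised structure has C8-N3 at 2.22 Å at the transition state. The forecast of 2.25 Å for C8-N3 was 0.03 Å too long, which counts as a hit. The ring in the product has C8-N3 at 1.47 Å at the product end of the path.

The electronic side of the closure needs a convention of its own: the charges are IAO charges and the bond orders are of Wiberg's kind, in the IAO basis, at B3LYP-D3(BJ)/def2-SVP. For the methylene end, the calculation has -0.35 e on C8 at the reactant end of the path and -0.35 e on C8 at the transition state. The nitrogen end carries -0.14 e on N3 at the reactant end of the path and -0.10 e on N3 at the transition state.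

What of the bonds along the chain? The saddle point has C6-C2 with a bond order of 1.37, C8-C6 with a bond order of 1.44 and C2-N7 with a bond order of 1.22. Between the two nitrogens stands N7-N3 with a bond order of 2.11. The closing end of the chain has C8-N3 with a bond order of 0.43. How far has the new bond come at this point? C8-N3 has made 38% of its change in bond order. The blind forecast that the transition state would be early holds: the transition state is early.

The energies remain. For all of them, unless something else is named, an energy here is an electronic energy at ωB97X-D/def2-TZVP on geometries from B3LYP-D3(BJ)/def2-SVP in the gas phase, and a barrier is counted from the minimum at the reactant end of the path. The closure as a whole has a reaction energy of -16.2 kcal/mol in electronic energy between the minima at the two ends of the path at ωB97X-D/def2-TZVP//B3LYP-D3(BJ)/def2-SVP in the gas phase. On the surroundings of the molecule, the calculation has two further results. Going from the gas phase to the SMD (solvation model based on density) continuum model of toluene at B3LYP-D3(BJ)/def2-SVP, in electronic energy, moves the barrier, counted from the reactant at its lowest located minimum, by 0.7 kcal/mol, which counts as about the same. Going from the gas phase to the SMD (solvation model based on density) continuum model of acetonitrile at B3LYP-D3(BJ)/def2-SVP, in electronic energy, lowers the barrier, counted from the reactant at its lowest located minimum, by 1.2 kcal/mol. How high, then, is the climb to the saddle point? The barrier in electronic energy above the minimum at the reactant end of the path in the gas phase, always with the saddle point and the minima on both sides as optimised at B3LYP-D3(BJ)/def2-SVP, comes to 23.2 kcal/mol at B3LYP-D3(BJ)/def2-SVP, 21.6 kcal/mol at B3LYP-D3(BJ)/6-31G(d), 27.2 kcal/mol at M06-2X/def2-TZVP, 24.7 kcal/mol at ωB97X-D/6-311+G(d,p) and 25.4 kcal/mol at ωB97X-D/def2-TZVP. The blind forecast of 17.5 kcal/mol for the barrier in electronic energy above the minimum at the reactant end of the path at ωB97X-D/def2-TZVP//B3LYP-D3(BJ)/def2-SVP in the gas phase was 7.9 kcal/mol too low.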